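Let us read the drawing first, `CC1(C)[C:8](=O)[C:3]1(C)/[N:7]=[N:5]/C>>CC1(C)[C:8](=O)[N:5](C)[N:7]=[C:3]1C`. The reactant `C/[N:5]=[N:7]/[C:3]1(C)[C:8](=O)C1(C)C` is a three-membered ring. One ring atom is the carbonyl carbon C8, one carries two methyl groups, and C3 carries a methyl group and the azo nitrogen N7. N7 is doubly bonded to N5, and N5 bears a methyl group of its own. The product `C[C:3]1=[N:7][N:5](C)[C:8](=O)C1(C)C` is a five-membered ring in which N5 is bonded to the carbonyl carbon.

Which bonds have to change? N5-C8 forms and C8-C3 breaks. As drawn, C3-N7 rises to a double bond and N5-N7 drops to a single bond. The reacting atoms C8, C3, N7 and N5 make a ring of four atoms at the transition state, so the acyl carbon is handed from C3 to N5 across the azo group.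

What would one expect before any number is on the board? The forecaster reasoned that opening the small ring and making an amide-like link at N5 should drive the step. It pictured the lone pair on N5 as the nucleophile and C8 as the electrophile. The forecaster thought that the methyl group on N5 would help that attack, and that the methyl group on C3 would steady positive character there. It reasoned that the ring bond would stretch considerably while the new bond to nitrogen was still poorly formed, so that breaking should be further along than making. For the barrier the forecaster expected help from ring opening and from the nitrogen lone pair alike, so the climb should come below that of an unassisted opening. For the geometry it expected a stretched ring bond, and it expected the new contact to be the longer of the two.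

Now the saddle point itself. The calculation gives lengths of 2.41 Å for N5-C8 and 1.94 Å for C8-C3 at the transition state. On the forming bond: the forecast of 2.15 Å for N5-C8 is 0.26 Å shorter than the calculated value. On the breaking bond: the forecast of 2.05 Å for C8-C3 is 0.11 Å longer than the calculated value and counts as a hit.

How far has each bond come? A word on terms: by bond order is meant the Wiberg bond order in the IAO basis, by charge the IAO charge, at B3LYP-D3(BJ)/def2-SVP on the data set's geometries. The calculation gives an N5-C8 bond order of 0.19 at the transition state and a C8-C3 bond order of 0.40. As shares of the change: N5-C8 has made 13% of its change in bond order, and C8-C3 has made 53% of its change in bond order. On the two changing bonds: the blind forecast that C8-C3 would be further along than N5-C8 at the transition state holds: at the transition state, N5-C8 is less advanced than C8-C3. The azo unit between them shows a C3-N7 bond order of 1.29 at the transition state and an N5-N7 bond order of 1.59. Is there charge on the two atoms that are to meet? The calculation finds a charge of 0.45 e on C8 and a charge of -0.27 e on N5. On the average of the two bonds: the two forming and breaking bonds have made 33% of their change in bond order on average. Where that places the saddle point between the two sides: this is an early transition state.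

Only now do we ask how high the climb is. For the energies we note that what follows is electronic energy at B3LYP-D3/TZVP in the gas phase wherever nothing else is named, with each barrier counted from the reactant as the data set optimised it on its own. The energies are the RGD1 data set's own, at B3LYP-D3/TZVP; the set assigned the saddle point to this reaction with a trained classifier and reports no path followed from it at a DFT level; bond orders and charges are ours, at B3LYP-D3(BJ)/def2-SVP on the data set's geometries. The calculation gives a barrier in electronic energy at B3LYP-D3/TZVP in the gas phase (above the reactant as the data set optimised it on its own) that comes to 18.8 kcal/mol. On the barrier: the blind forecast of 24.0 kcal/mol for the barrier in electronic energy at B3LYP-D3/TZVP in the gas phase (above the reactant as the data set optimised it on its own) lies 5.2 kcal/mol over the calculated value. How do the two sides compare? The calculation gives a -62.8 kcal/mol reaction energy in electronic energy at B3LYP-D3/TZVP in the gas phase (between the molecules of the two sides, each as the data set optimised it on its own). For the way back from the five-membered ring it gives a reverse barrier of 81.6 kcal/mol in electronic energy at B3LYP-D3/TZVP in the gas phase (above the product as the data set optimised it on its own).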